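At the reactant end of the path stand two molecules. One, `C[N+:1](=[CH2:7])[N-:2]C(=O)C(F)(F)F`, carries a methyl group on N1. This nitrogen is formally positive and joined by a double bond to the methylene carbon C7. Its neighbour N2 is formally negative and bears the trifluoroacetyl group. The other molecule, `CN(C)C(=O)[C:3]#[CH:4]`, is a terminal alkyne: C4 bears a hydrogen atom, and C3 bears the dimethylamide group. The reaction as drawn is `C[N+:1](=[CH2:7])[N-:2]C(=O)C(F)(F)F.CN(C)C(=O)[C:3]#[CH:4]>>CN(C)C(=O)[C:3]1=[CH:4][CH2:7][N:1](C)[N:2]1C(=O)C(F)(F)F`. As drawn, from left to right, this step is a 1,3-dipolar cycloaddition of an azomethine imine to an alkyne.

The drawn product holds a five-membered ring with two adjacent nitrogen atoms. Read around that ring, the atoms are C3, C4, C7, N1 and N2. Two bonds form, C7-C4 and N2-C3: the methylene carbon is joined to the terminal alkyne carbon, and the negative nitrogen to the alkyne carbon that bears the amide. C7-N1 drops to a single bond, and the triple bond C4-C3 becomes a double bond. Both nitrogen atoms of the product carry no formal charge, and each keeps its own substituent.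

To follow these changes, energies and bond measures are needed. Here the level is B3LYP-D3(BJ)/def2-SVP in the gas phase, energies are told in electronic energy and a barrier is measured from the complex of the two partners, save where something else is named. By bond order is meant the Wiberg bond order in the IAO basis.

The pair of atoms to watch on the way up is C7 and C4, with N2 and C3 beside it. In the calculation, 25% into the stretch of the path in which the bonds change, the electronic energy at B3LYP-D3(BJ)/def2-SVP in the gas phase stands at 11.8 kcal/mol above the complex of the two partners; C7-C4 is 2.16 Å long (bond order 0.31), N2-C3 is 2.52 Å long (0.15).

Where does the transition state lie? The transition state is reached at 29% of the stretch of the path in which the bonds change. Judged by how far the bond changes have come at the transition state, 27% on average (under 40% early, over 60% late), the transition state is early; the per cent of the stretch says where it lies on the way, which is another measure.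

How high is the climb to this saddle point? The calculation finds a barrier that comes to 12.1 kcal/mol above the complex of the two partners, in electronic energy at B3LYP-D3(BJ)/def2-SVP in the gas phase. Beside it stands a barrier that comes to 16.0 kcal/mol above the complex of the two partners, in electronic energy at ωB97M-V/def2-TZVP//B3LYP-D3(BJ)/def2-SVP in the gas phase.

Two new bonds are in play, C7-C4 and N2-C3. Do they change together or one after the other? Along the path C7-C4 changes before N2-C3. Along the path the bonds change in one stage. C7-C4 reaches half of its change at 35% of the stretch of the path in which the bonds change, and N2-C3 reaches half of its change at 66% of that stretch.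

The atoms to look at now are N2 and C3, with C7-C4 next to them. Computed along the same stretch, 77% into the stretch of the path in which the bonds change, the electronic energy at B3LYP-D3(BJ)/def2-SVP in the gas phase stands at 13.0 kcal/mol below the complex of the two partners; C7-C4 is 1.55 Å long (bond order 0.94), N2-C3 is 1.91 Å long (0.66). The point at 77% of that stretch is not the path's end: its energy stands 34.5 kcal/mol above the minimum at the product end of the path. The step as drawn has a reaction energy of -47.5 kcal/mol between the minima at the two ends of the path, in electronic energy at B3LYP-D3(BJ)/def2-SVP in the gas phase.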